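`CC(C)/[CH:8]=[S+:3]/[O-:2].C1CC1[CH:7]=[CH2:5]>>CC(C)[C@H:8]1[S:3][O:2][C@H:7](C2CC2)[CH2:5]1`

`CC(C)/[CH:8]=[S+:3]/[O-:2].c1coc([CH:7]=[CH2:5])c1>>CC(C)[C@@H:8]1[S:3][O:2][C@@H:7](c2ccco2)[CH2:5]1`

Each of the two reactions drawn here, read from left to right, is a 1,3-dipolar cycloaddition of a sulfine (a thiocarbonyl oxide) to an alkene.

One group separates the two drawings, and it stands on C7 of the alkene: a cyclopropyl ring in the cyclopropyl member, a 2-furyl ring in the 2-furyl member. The cyclopropyl group is a three-membered carbon ring. The 2-furyl group is a five-membered ring of four carbons and one oxygen, joined to C7 through the carbon next to that ring oxygen. The sulfine is the same molecule in both reactions: C8 carries one hydrogen and an isopropyl group and is double-bonded to S3, which has a positive charge and is joined to O2, which has a negative charge. Each alkene is a terminal one, with C5 as its bare methylene end. Two bonds form: C8-C5 and O2-C7. C8-S3 drops to a single bond, and C5-C7 drops to a single bond. The changed group is attached directly to a reacting atom, the carbon at which the new O2-C7 bond forms. Each product is a neutral five-membered ring of C8, S3, O2, C7 and C5, with the isopropyl group on C8 and the ring group on C7.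

No structure is optimised anew for either level: the geometries are those of B3LYP-D3(BJ)/def2-SVP; no lower barrier is named where the two lie within 1.0 kcal/mol; the two barriers have the same kind of zero: the separated molecules; every barrier below is an electronic energy in the gas phase.

At M06-2X/def2-TZVP the barrier is 18.1 kcal/mol for the cyclopropyl member and 16.6 kcal/mol for the 2-furyl member: the two lie 1.5 kcal/mol apart, and the 2-furyl member has the lower barrier.

At ωB97M-V/def2-TZVP, the cyclopropyl member has a barrier of 18.8 kcal/mol and the 2-furyl member one of 17.4 kcal/mol: the 2-furyl member has the lower barrier, by 1.4 kcal/mol.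

With the change of level the cyclopropyl member's barrier moves by +0.7 kcal/mol and the 2-furyl member's by +0.8 kcal/mol; with its sign, as the 2-furyl member's barrier less the cyclopropyl member's, the gap reads -1.5 kcal/mol and then -1.4 kcal/mol: a move of 0.1 kcal/mol.

With 480 pairs of 376 reactions of this class counted, barriers move by 0.3 kcal/mol in the median, gaps by 0.2 kcal/mol, each taken without its sign; in eight of ten pairs the gap moves by 0.4 kcal/mol at most; among the 336 pairs with a called gap at M06-2X/def2-TZVP the order is the same at ωB97M-V/def2-TZVP for 319, the other way round for none and too close to call for 17; this pair is among those counted.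

Turning to a further pair of the class, the gap at ωB97M-V/def2-TZVP is usually found within 0.4 kcal/mol of the gap at M06-2X/def2-TZVP; a barrier by itself moves by 0.3 kcal/mol in the median, more than a gap (0.2 kcal/mol) but less than twice as far; these numbers are on the change of level alone, not on how true either level is.

This pair's gap moves by 0.1 kcal/mol, within the allowance of 0.4 kcal/mol; the order of the two holds, with the 2-furyl member the lower at M06-2X/def2-TZVP as at ωB97M-V/def2-TZVP.

How often such an estimate holds was counted on some computed cases of the class; for further cases it may hold less often.

Each member's transition state is the exo one; the endo paths are not compared here.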